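Look at the drawn structures first, class: `C[C@]12CC3=C(COC)CC[C@]43[C@H]([C@H](C[C@]2(C(=CC1=O)C(C)C)O4)[OH:5])C.n1(c[n+:3](cc1)[C:8](=O)C)C.O=[C:6]([O-:2])C>>C(C)(C1=CC(=O)[C@]2(C)CC3=C(CC[C@]34O[C@]12C[C@H]([O:5][C:8](=O)C)[C@@H]4C)COC)C.[OH:2][C:6](C)=O.[n:3]1cn(C)cc1`. What do you have on the left? The substrate carries a hydroxyl group, O5-H5, on its ring frame. In the acetyl methylimidazolium, the acetyl carbon C8 is bonded to the ring nitrogen N3, and N3 bears the formal positive charge. The acetate bears its negative charge on O2, next to C6. Now read the right side. O5 is bonded to C8 in the ester, the former H5 sits on O2, and N3 is a neutral ring nitrogen. So O5-C8 and H5-O2 form, while C8-N3 and O5-H5 break. The step is an acyl transfer from an acyl imidazolium ion to an alcohol, with a carboxylate taking the proton.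

How high would you put the barrier from the structures alone? The forecaster was shown the drawings, the bonds that change, the method and the questions, and no number. The forecaster expected the step to be easy, because the acyl group should be very electrophilic and the imidazole should be an excellent neutral leaving group. The forecaster reasoned that charge annihilation should make the overall change strongly downhill. It pictured the reactants as a tight ion pair in the gas phase, and it reasoned that this stabilisation would offset part of the reactivity.

And the breaking bonds? The forecaster reasoned that a neutral hydroxyl would be a poor nucleophile. Acetate should therefore pull the proton substantially before O5 can bond firmly, leaving O5-H5 clearly stretched. The proton was expected to remain somewhat nearer O5. The forecaster thought C8-N3 should lengthen appreciably, with C8 pyramidalising and the leaving group beginning to depart.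

Now to the calculation. Gas-phase electronic energy is meant, counted from the starting minimum; at the reactant end the molecules lie together as a single complex. Behind the coordinates and energies stands OrbMol v2 (a neural network potential). The potential approximates ωB97M-V/def2-TZVPD. A small network trained on similar steps at the potential's target DFT level corrected each electronic energy. The climb comes out as a barrier of 15.8 kcal/mol. The blind guess of 11.0 kcal/mol for the barrier lay 4.8 kcal/mol too low. And the energy of the whole step? Here you read an energy change of -18.5 kcal/mol between the two end minima, where the products remain together as one complex. A single arrangement and conformer of the partners was followed, and a lower one may exist.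

Turn to the geometry of the transition state. The bond orders are of Wiberg's kind, computed with GFN2-xTB. What about O5-C8, one of the bonds that form? The saddle point has O5-C8 of length 1.83 Å at the transition state with an O5-C8 bond order of 0.42. In the product you find O5-C8 measuring 1.36 Å at the path's product end. And H5-O2? The saddle point shows H5-O2 measuring 1.30 Å at the saddle with an H5-O2 bond order of 0.33. The product has H5-O2 at 0.98 Å in the path's last minimum. On the acetate, the saddle point has a C6-O2 bond order of 1.30 at the saddle.

What of the bonds that break? Take the hydroxyl group. The reactant has an O5-H5 separation of 0.98 Å at the reactant end. The saddle point has an O5-H5 bond order of 0.49 in the transition state with an O5-H5 length of 1.14 Å at the saddle point. The forecast of 1.20 Å for O5-H5 ended up 0.06 Å too long. Finally, look at the bond to the ring nitrogen. The reactant shows C8-N3 of length 1.45 Å in the path's first minimum. The saddle point shows a C8-N3 bond order of 0.78 at the saddle point with a C8-N3 distance of 1.54 Å at the saddle point. The guess of 1.75 Å for C8-N3 turned out 0.21 Å too long. Electronic energies hold no zero-point energy, and a hydrogen moves in this step. At the end of this path the imidazole has left the carbon; a shallow tetrahedral adduct on the way is not ruled out at the reference level.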